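`C/[C:9](=[S+]/[C-:3](c1ccco1)c1ccco1)[CH3:5]`

Bonds to sort out for this one: H5-C3 has to form and H5-C5 has to break, in `C/[C:9](=[S+]/[C-:3](c1ccco1)c1ccco1)[CH3:5]>>C[C:9](S[CH:3](c1ccco1)c1ccco1)=[CH2:5]`. Reading the drawing on the left, sulfur carries the formal plus charge and C3 the formal minus charge. C3 holds two furan rings and no hydrogen yet, while C9 holds two methyl groups, one of them being C5 with H5 on it. On the right, the former H5 sits on C3, sulfur has lost its formal charge, its bond to C9 drops to a single bond, and C5-C9 rises to a double bond.

The step drawn here, read from left to right, is a 1,4-shift of a hydrogen in a thiocarbonyl ylide, from an alkyl group on one ylide carbon to the other ylide carbon, giving a vinyl sulfide.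

The saddle point and the minima on both sides were optimised at B3LYP-D3(BJ)/def2-SVP, and each further level in these notes is a single point on those structures. How high is the barrier, what reaction energy goes with it, and how far do these numbers differ from level to level?

What follows is electronic energy at B3LYP-D3(BJ)/def2-SVP in the gas phase wherever nothing else is named, with each barrier counted from the reactant at its lowest located minimum. In the calculation the step has a 19.8 kcal/mol barrier in electronic energy above the reactant at its lowest located minimum at B3LYP-D3(BJ)/def2-SVP in the gas phase. For the same step there is also a reaction energy in electronic energy between the separate, relaxed molecules of the two sides at B3LYP-D3(BJ)/def2-SVP in the gas phase that comes to -21.7 kcal/mol. And the dispersion term, what does it do here? At B3LYP-D3(BJ)/def2-SVP, in electronic energy, the D3(BJ) dispersion term moves the barrier, counted from the reactant at its lowest located minimum, by 0.3 kcal/mol, which counts as about the same.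

Now the single points, beginning with the level that keeps the basis set and leaves out the dispersion term. There the step has a 20.1 kcal/mol barrier in electronic energy above the reactant at its lowest located minimum at B3LYP/def2-SVP//B3LYP-D3(BJ)/def2-SVP in the gas phase. Beside it stands a reaction energy in electronic energy between the separate, relaxed molecules of the two sides at B3LYP/def2-SVP//B3LYP-D3(BJ)/def2-SVP in the gas phase that comes to -22.3 kcal/mol.

Swapping the basis set brings the next pair of numbers, starting with a 20.5 kcal/mol barrier in electronic energy above the reactant at its lowest located minimum at B3LYP/6-31G(d)//B3LYP-D3(BJ)/def2-SVP in the gas phase. Its partner is a reaction energy in electronic energy between the separate, relaxed molecules of the two sides at B3LYP/6-31G(d)//B3LYP-D3(BJ)/def2-SVP in the gas phase that comes to -23.5 kcal/mol. Set against B3LYP-D3(BJ)/def2-SVP, B3LYP/6-31G(d)//B3LYP-D3(BJ)/def2-SVP moves the barrier, counted from the reactant at its lowest located minimum, by 0.7 kcal/mol, which counts as about the same, both in electronic energy in the gas phase.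

Three further levels remain, taken one functional at a time. Next comes a 17.9 kcal/mol barrier in electronic energy above the reactant at its lowest located minimum at M06-2X/6-311+G(d,p)//B3LYP-D3(BJ)/def2-SVP in the gas phase. With it goes a reaction energy in electronic energy between the separate, relaxed molecules of the two sides at M06-2X/6-311+G(d,p)//B3LYP-D3(BJ)/def2-SVP in the gas phase that comes to -30.9 kcal/mol. Set against B3LYP-D3(BJ)/def2-SVP, M06-2X/6-311+G(d,p)//B3LYP-D3(BJ)/def2-SVP lowers the barrier, counted from the reactant at its lowest located minimum, by 1.9 kcal/mol, both in electronic energy in the gas phase.

Staying with that basis set, the calculation has a 17.0 kcal/mol barrier in electronic energy above the reactant at its lowest located minimum at ωB97X-D/6-311+G(d,p)//B3LYP-D3(BJ)/def2-SVP in the gas phase. The step then shows a reaction energy in electronic energy between the separate, relaxed molecules of the two sides at ωB97X-D/6-311+G(d,p)//B3LYP-D3(BJ)/def2-SVP in the gas phase that comes to -31.4 kcal/mol. Set against B3LYP-D3(BJ)/def2-SVP, ωB97X-D/6-311+G(d,p)//B3LYP-D3(BJ)/def2-SVP lowers the barrier, counted from the reactant at its lowest located minimum, by 2.8 kcal/mol, both in electronic energy in the gas phase.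

The final level brings its own basis set, and with it a 17.8 kcal/mol barrier in electronic energy above the reactant at its lowest located minimum at ωB97M-V/def2-TZVP//B3LYP-D3(BJ)/def2-SVP in the gas phase. Alongside stands a reaction energy in electronic energy between the separate, relaxed molecules of the two sides at ωB97M-V/def2-TZVP//B3LYP-D3(BJ)/def2-SVP in the gas phase that comes to -30.7 kcal/mol. Set against B3LYP-D3(BJ)/def2-SVP, ωB97M-V/def2-TZVP//B3LYP-D3(BJ)/def2-SVP lowers the barrier, counted from the reactant at its lowest located minimum, by 2.0 kcal/mol, both in electronic energy in the gas phase.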